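In `CCC(=O)[C:4](COC/[CH:3]=[CH:9]/[CH:8]=[CH2:1])=[CH2:7]>>CCC(=O)[C@@:4]12COC[C@@H:3]1[CH:9]=[CH:8][CH2:1][CH2:7]2`, C4 carries the carbonyl carbon of an ethyl ketone and a methylene group that leads to the ether oxygen, and its double bond runs to C7, a methylene end with no substituent. C3 bears one hydrogen and a methylene group on that same ether oxygen. C9 and C8 each bear one hydrogen, and C1 is a methylene end with no substituent. The reactant is an open chain in which the ether oxygen links a conjugated diene, the four carbons C3, C9, C8 and C1, to the alkene of C4 and C7, with the ketone attached directly to that alkene. In the reaction, C1-C7 and C3-C4 form, C1-C8, C9-C3 and C7-C4 each drop to a single bond, and C8-C9 rises to a double bond. The product holds two new rings: one of six carbons, with its one double bond between C8 and C9, and one of five atoms, which contains the ether oxygen. C4 now bears four carbon neighbours, one of them the ketone carbon; C3 bears three carbons and one hydrogen; C1 and C7 are ring methylene groups.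

The numbers of 53 reactions of our own computing, each, as drawn, an intramolecular Diels-Alder reaction, stand together on a card (a summary in numbers, counted over reactions of one class) of this reaction's class; they all start from a triene whose diene and alkene are joined by an ether tether; of each the card counts the path that gives a cis ring fusion. The setting: electronic energy, ωB97M-V/def2-TZVP//B3LYP-D3(BJ)/def2-SVP, the gas phase; a barrier is measured from the minimum at the reactant end of the path. The card's barriers: median 22.0 kcal/mol; eight in ten from 20.1 kcal/mol to 26.0 kcal/mol. On its own members, one left out at a time, the card's estimate errs by 2.1 kcal/mol on the mean and stays within two kcal/mol for 68% of them. For this reaction the estimate, the median of the other members, is 22.1 kcal/mol. The barrier that the calculation finds for this reaction is 19.6 kcal/mol. Of the card's barriers eight in ten fill a range, and this one lies under its lower end. The estimate stands 2.5 kcal/mol too high, which is about as large as the 2.1 kcal/mol that the card errs by on the mean. For the two forming bonds the card keeps two counts: one of the shorter and one of the longer in each reaction; at the saddle point, for the shorter forming bond (C1-C7 here) eight of ten of the card's reactions have 2.12 Å to 2.23 Å, the card estimates 2.19 Å, and the calculation gives 2.12 Å; for the longer forming bond (C3-C4 here) eight of ten of the card's reactions have 2.26 Å to 2.42 Å, the card estimates 2.33 Å, and the calculation gives 2.41 Å.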